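`CC(C)C[C@:6]1(C(F)(F)F)[CH2:9][C:4](=O)[O:7]1`

A trifluoromethyl group and an isobutyl group sit on C6, a ring carbon of the reactant `CC(C)C[C@:6]1(C(F)(F)F)[CH2:9][C:4](=O)[O:7]1`, and that carbon also bears the ring oxygen O7 and the methylene carbon C9. The reaction as drawn is `CC(C)C[C@:6]1(C(F)(F)F)[CH2:9][C:4](=O)[O:7]1>>CC(C)C[C:6](C(F)(F)F)=[O:7].O=[C:4]=[CH2:9]`. As drawn, from left to right, this step is a [2+2] cycloreversion of a beta-lactone to a ketene and a carbonyl compound. The reactant is a four-membered lactone. Its ring runs from C6 through C9 to the carbonyl carbon C4, then through O7 back to C6. C4 carries an exocyclic carbonyl oxygen, which has no label and stays doubly bonded to C4 on both sides of the arrow. C9 bears two hydrogens and no other substituent. C6 has four different groups and is the one stereocentre of the reactant. Two ring bonds break, C9-C6 and O7-C4, and these lie opposite each other in the ring. The other two ring bonds remain: C9-C4 rises to a double bond, and C6-O7 rises to a double bond. The products are `CC(C)C[C:6](=[O:7])C(F)(F)F`, a trifluoromethyl ketone in which C6 now bears a double bond to O7 beside its trifluoromethyl and isobutyl groups, and the ketene `[CH2:9]=[C:4]=O`, in which C4 now bears one double bond to C9 and one to its oxygen. The methylene end C9 keeps its two hydrogens. The stereocentre at C6 is gone in the ketone, where that carbon has three neighbours. Gas phase, electronic energies, barriers from the reactant at its lowest located minimum; the geometries come from B3LYP-D3(BJ)/def2-SVP. The barrier of this step: 54.0 kcal/mol at B3LYP-D3(BJ)/def2-SVP; 50.9 kcal/mol at B3LYP-D3(BJ)/def2-TZVP; the move, -3.1 kcal/mol. For that change the class's median is -2.8 kcal/mol over 164 steps computed alike; eight of ten lie between -3.6 kcal/mol and -2.3 kcal/mol; this step lies inside that span. For a next step of this class computed alike: add the class's median to the barrier at B3LYP-D3(BJ)/def2-SVP and allow for 0.8 kcal/mol: in eight of ten or more of these steps the sum lay that near the barrier at B3LYP-D3(BJ)/def2-TZVP. This step's own sum, 51.2 kcal/mol, misses its barrier at B3LYP-D3(BJ)/def2-TZVP by 0.3 kcal/mol: within the allowance; with nothing added the two barriers lie 3.1 kcal/mol apart; this step is one of the 164 steps counted.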